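At the reactant end of the path, before any bond has started to change, there are two molecules of one compound. Each is a ketene: a carbon bearing a methyl group and a chlorine atom is joined by a double bond to a central carbon, and that central carbon is joined by a double bond to an oxygen. The step as drawn is `C[C:3](Cl)=[C:6]=O.CC(Cl)=[C:8]=[O:9]>>C/C(Cl)=[C:8]1/[C@@:3](C)(Cl)[C:6](=O)[O:9]1`. As drawn, from left to right, this step is a [2+2] cycloaddition of two ketenes to a 4-alkylidene beta-lactone (the diketene type).

Which atoms of the two molecules carry the labels? In one molecule, C3 is the carbon bearing the methyl group and the chlorine atom, and C6 is the central carbon. In the other, C8 is the central carbon and O9 is the oxygen on it. The oxygen on C6 has no label, and neither does the carbon on C8 that bears the methyl group and chlorine atom of that molecule.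

Which bonds form? Two new bonds form, and both run between the molecules. C3-C8 forms between the substituted carbon of one molecule and the central carbon of the other. C6-O9 forms between the central carbon of the one and the oxygen of the other.

What becomes of the double bonds at these atoms? C3-C6 drops to a single bond. C8-O9 drops to a single bond as well.

What does the product look like? It holds a four-membered ring. Going round it, the atoms are C8, C3, C6 and O9, and O9 closes back to C8. C6 keeps its unlabelled oxygen as a carbonyl group. C8 stays joined by a double bond, outside the ring, to the unlabelled carbon.

What do the reacting atoms bear? C3 keeps its methyl group and its chlorine atom, and in the product it has four single bonds: to the methyl group, the chlorine atom, C6 and C8. Next to C8 stands the unlabelled carbon with its own methyl group and chlorine atom. C6 bears only its oxygen, and O9 bears no group at all. No hydrogen stands on any of the atoms C3, C6, C8 and O9.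

A bond's progress is the share made of its change in Wiberg bond order from end to end of the path; the energies, electronic, in the gas phase, at B3LYP-D3(BJ)/def2-SVP, count from the complex of the two partners. 21.2 kcal/mol up to the saddle point, -35.1 kcal/mol from end to end of the path. The saddle point in numbers: C3-C8 1.95 Å (bond order 0.43) and C6-O9 2.37 Å (bond order 0.10). 27%: so far, on the mean, the two forming bonds have come at the saddle point; over 251 steps of the class, computed alike, the median is 33%, and the middle eight tenths run from 26% to 44%: this step lies at the lower edge of that span, within a point of its end. Cut in two at their median reaction energy, -30.8 kcal/mol, these steps part so: the more downhill half has its saddle points at a median of 28%, the other half at 39%: in this class the bonds have come less far at the saddle points of the more downhill steps; this step is of the more downhill half. Three classes, computed alike and ordered by their median reaction energies, each with that median and, behind it, the median of how far the bonds have come at its saddle points: a 1,3-dipolar cycloaddition of a nitrone to an alkyne, 223 steps: -43.3 kcal/mol, 31%; this step's class, 251 steps: -30.8 kcal/mol, 33%; a cheletropic loss of carbon monoxide from a cyclic ketone to a diene, 333 steps: +28.4 kcal/mol, 58%. In 97 of every 100 steps of this step's class the bond that stands in C3-C8's place is further along at the saddle point than the one in C6-O9's, in 0 the other way round; in 3 the two are level or no call can be made; in this step C3-C8 is the further along. Eight of ten or more of the steps of this step's class keep within 11 points of its median; allow for as much on a next step of the class; less far the more downhill that next step is.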